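Look at the two reactions on the board and start with what you can read off the drawings. The methoxymethyl member is `C[N-:6][N+:5]#[C:2]c1ccc(F)cc1.COC[C:9]#[CH:1]>>COC[c:9]1[n:6](C)[n:5][c:2](-c2ccc(F)cc2)[cH:1]1`, and the 2-thienyl member is `C[N-:6][N+:5]#[C:2]c1ccc(F)cc1.c1csc([C:9]#[CH:1])c1>>C[n:6]1[n:5][c:2](-c2ccc(F)cc2)[cH:1][c:9]1-c1cccs1`. Which groups sit on the reacting atoms? The molecule `C[N-:6][N+:5]#[C:2]c1ccc(F)cc1` carries a methyl group on N6 and a fluorophenyl group on C2. On the alkyne, C1 carries a hydrogen in both members. C2 must bond to C1 and N6 to C9, so two bonds form and a ring of five atoms closes. What differs? Only the group on C9, an atom that gains a bond.

What would you guess from that alone? The forecaster reasoned that C2-C1 would run ahead of N6-C9. It expected C9 to be left electron-deficient and partly radical-like at the transition state. The 2-thienyl ring should spread that character through conjugation and let the alkyne bend more cheaply. The forecaster thought the methoxymethyl group would offer a weak inductive pull and no conjugation. The forecaster concluded that the 2-thienyl member would have the lower barrier, and it guessed a size for the gap.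

One convention before the numbers: read every energy as electronic energy at ωB97M-V/def2-TZVP on geometries from B3LYP-D3(BJ)/def2-SVP in the gas phase unless the sentence names something else, and every barrier as measured from the separated molecules. The blind forecast that the 2-thienyl member would have the lower barrier does not hold: the barrier in electronic energy above the separated molecules at ωB97M-V/def2-TZVP//B3LYP-D3(BJ)/def2-SVP in the gas phase for the 2-thienyl member, 6.7 kcal/mol, is higher than that for the methoxymethyl member, 5.3 kcal/mol. On the size of the gap, the blind forecast of 2.0 kcal/mol for the gap by which the 2-thienyl member would lie below the other, both barriers taken in electronic energy above the separated molecules at ωB97M-V/def2-TZVP//B3LYP-D3(BJ)/def2-SVP in the gas phase, came out 3.4 kcal/mol too large. The barrier in electronic energy above the separated molecules at ωB97M-V/def2-TZVP//B3LYP-D3(BJ)/def2-SVP in the gas phase of the 2-thienyl member lies 1.4 kcal/mol above that of the methoxymethyl member.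

Now you look inside each transition state. The varied group stands on C9. The bond to ask about next is N6-C9. In the optimised structures, N6-C9 at the transition state of the 2-thienyl member, 2.54 Å, is longer than that bond at the transition state of the methoxymethyl member, 2.48 Å. And the other new bond, C2-C1? The methoxymethyl member shows C2-C1 at 2.33 Å and N6-C9 at 2.48 Å at the transition state of the methoxymethyl member. The 2-thienyl member shows C2-C1 at 2.32 Å and N6-C9 at 2.54 Å at the transition state of the 2-thienyl member.

What about charges and progress along the path? You need one more convention here: bond orders are Wiberg bond orders in the IAO basis and charges are IAO charges, at B3LYP-D3(BJ)/def2-SVP. In the calculation, the two members are about the same in the C2-C1 distance, the charge on C2, the charge on N6, the charge on C1 and the charge on C9, all at the transition state. As for the position on the path, the transition state is early in both members.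

Where does the step end? The computed result is clear: the reaction energy in electronic energy between the separate, relaxed molecules of the two sides at ωB97M-V/def2-TZVP//B3LYP-D3(BJ)/def2-SVP in the gas phase for the 2-thienyl member, -114.2 kcal/mol, is higher than that for the methoxymethyl member, -116.9 kcal/mol.

And how do the two barriers look at the level of the geometries? For that comparison, the barrier in electronic energy above the separated molecules at B3LYP-D3(BJ)/def2-SVP in the gas phase for the methoxymethyl member, 1.8 kcal/mol, and that for the 2-thienyl member, 2.3 kcal/mol, are about the same.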